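`F[C:6]([CH:7]=[CH2:4])=[CH2:3].COC(=O)[C:1](Cl)=[CH2:8]`

Let us start with what both reactions share. The diene is `[CH2:4]=[CH:7][C:6](=[CH2:3])F` in each, with its fluorine on C6, and its two ends are C3 and C4. The partner is a methyl ester built on an alkene with the ends C1 and C8, and the ester group sits on C1. In both reactions C4-C1 and C3-C8 form, C7-C6 rises to a double bond, and C4-C7, C3-C6 and C1-C8 drop to single bonds. A six-membered ring closes. Both transition states are endo, with the ester carbonyl s-cis to the C1-C8 double bond and the reacting atoms in a ring of six.

What we change is one group. C1 carries chlorine in `[CH2:8]=[C:1](Cl)C(=O)OC`, the chloro member, and fluorine in `[CH2:8]=[C:1](F)C(=O)OC`, the fluoro member. That group sits directly on a reacting atom: C1 is one end of the new bond C4-C1, and C8 is its neighbour. What does swapping this one atom do to the barrier? And what happens at each of the two new bonds at the transition state?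

We need a convention before any energy: energies are given in electronic energy at ωB97M-V/def2-TZVP//B3LYP-D3(BJ)/def2-SVP in the gas phase, unless something else is named, and a barrier is counted from the separated molecules. In the calculation, from the fluoro member to the chloro member the barrier in electronic energy above the separated molecules at ωB97M-V/def2-TZVP//B3LYP-D3(BJ)/def2-SVP in the gas phase goes down by 2.2 kcal/mol, from 19.9 kcal/mol to 17.7 kcal/mol.

We turn now to the transition states. For what comes next, the charges are IAO charges and the bond orders are of Wiberg's kind, in the IAO basis, at B3LYP-D3(BJ)/def2-SVP. As for the position along the path, the transition state is early in both members. We begin with the new bond at the carbon that carries the changed group. C4-C1 at the transition state of the chloro member, 2.59 Å, is longer than that bond at the transition state of the fluoro member, 2.46 Å. Then the other new bond, at the second alkene end: C3-C8 at the transition state of the fluoro member, 2.08 Å, is longer than that bond at the transition state of the chloro member, 2.02 Å. How do the two bonds stand against each other within each member? Here at the transition state of the chloro member, C4-C1 is less advanced than C3-C8, and at the transition state of the fluoro member, C4-C1 is less advanced than C3-C8.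

What charge do the two alkene carbons carry? On the carbon bearing the changed group, the charge on C1 at the transition state of the chloro member, -0.10 e, is more negative than that at the transition state of the fluoro member, 0.21 e. At its neighbour, the charge on C8 at the transition state of the fluoro member, -0.28 e, is more negative than that at the transition state of the chloro member, -0.24 e. Over on the diene ends, the two members are about the same in the charge on C4 and the charge on C3, all at the transition state.

Where does the step end? The reaction energy in electronic energy between the separate, relaxed molecules of the two sides at ωB97M-V/def2-TZVP//B3LYP-D3(BJ)/def2-SVP in the gas phase for the fluoro member, -49.2 kcal/mol, and that for the chloro member, -49.8 kcal/mol, are about the same.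

Does the barrier go along with the C4-C1 distance at the transition state?

In this pair the lower barrier in electronic energy above the separated molecules at ωB97M-V/def2-TZVP//B3LYP-D3(BJ)/def2-SVP in the gas phase goes with the longer C4-C1 distance at the transition state.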